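`Br[C@@H:4]1[CH2:6][CH:5]=[N:9]1>>Br/[CH:4]=[N:9]/[CH:5]=[CH2:6]`

`Fc1ccc([C@@H:4]2[CH2:6][CH:5]=[N:9]2)cc1>>Fc1ccc(/[CH:4]=[N:9]/[CH:5]=[CH2:6])cc1`

Each of the two reactions drawn here, read from left to right, is a four-electron ring opening of a 1-azetine.

The single change between the two structures is the group on C4: a bromine atom in the bromo member, a 4-fluorophenyl group in the 4-fluorophenyl member, bonded through the ring carbon opposite fluorine. Each reactant is a four-membered ring of C4, C6, C5 and N9, with one nitrogen and three carbons. C5 and N9 are joined by a double bond, C6 is a methylene carbon between C5 and C4, and C4 is a saturated carbon with one hydrogen, bonded to C6 and N9 in the ring and carrying the varied group as its fourth substituent. In both members the ring opens at C4-C6, which breaks, and no bond forms between atoms that were unbound. C5-N9 drops to a single bond, N9-C4 rises to a double bond, and C6-C5 rises to a double bond. The varied group sits directly on a reacting atom: C4 is one end of C4-C6 and one end of N9-C4. Each product is an open-chain azadiene, with C4, N9, C5 and C6 in a row, C6 as a methylene end, and the bromine atom or the 4-fluorophenyl group still on C4.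

The zero of both barriers is the reactant at its lowest located minimum; at 1.0 kcal/mol or less a gap counts as too close to call; the level B3LYP-D3(BJ)/def2-SVP and the gas phase hold for every barrier here; one set of geometries, from B3LYP-D3(BJ)/def2-SVP, serves both kinds of energy, and the harmonic frequencies come from there too; the free energies are for 298.15 K, each molecule taken as an ideal gas at 1 atm. The barriers in electronic energy are 29.4 kcal/mol for the bromo member and 25.5 kcal/mol for the 4-fluorophenyl member: the two lie 3.9 kcal/mol apart, and the 4-fluorophenyl member has the lower barrier. For the bromo member the barrier in free energy is 27.7 kcal/mol, for the 4-fluorophenyl member it is 24.5 kcal/mol; the 4-fluorophenyl member's is the lower by 3.2 kcal/mol. The change from electronic energy to free energy moves the bromo member's barrier by -1.7 kcal/mol and the 4-fluorophenyl member's by -1.0 kcal/mol; the gap, the 4-fluorophenyl member's barrier less the bromo member's, goes from -3.9 kcal/mol to -3.2 kcal/mol: a move of 0.7 kcal/mol. Among 399 counted pairs that 336 reactions of the class form, barriers move by 1.6 kcal/mol in the median, gaps by 0.3 kcal/mol, each taken without its sign; in eight of ten pairs the gap moves by 0.7 kcal/mol at most; of the 266 pairs whose gap is called in electronic energy, the order is kept in free energy by 251, turned round by none and too close to call for 15; this pair is one of those counted. Turning to a further pair of the class, the gap in electronic energy stands for the gap in free energy, give or take 0.7 kcal/mol in eight cases of ten; a barrier by itself moves by 1.6 kcal/mol in the median, at least twice as far as a gap (0.3 kcal/mol); what is counted is how the change of the kind of energy carries through a pair, not the error of the harmonic treatment. This pair's gap moves by 0.7 kcal/mol, within the 0.7 kcal/mol that eight of ten keep; the 4-fluorophenyl member has the lower barrier in electronic energy and in free energy alike: the order holds.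

How often such an estimate holds was counted on some computed cases of the class; for further cases it may hold less often.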